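Which bonds have to be made and broken in `Fc1ccccc1S[C:1]([O:3][CH2:4][CH:2]=[CH2:7])=[S:9]>>Fc1ccccc1S[C:1](=[O:3])[S:9][CH2:7][CH:2]=[CH2:4]`? S9-C7 has to form, and O3-C4 has to break. As drawn, from left to right, this step is a [3,3] rearrangement of an O-allylic thiono compound to the S-allylic thiolo compound, drawn as one step.

What are the two molecules? On the left you have `[CH2:7]=[CH:2][CH2:4][O:3][C:1](=[S:9])Sc1ccccc1F`, in which the allyl chain is attached to oxygen and C1 has its double bond to sulfur. On the right you have `[CH2:4]=[CH:2][CH2:7][S:9][C:1](=[O:3])Sc1ccccc1F`, in which the allyl chain is attached to sulfur and C1 has its double bond to oxygen.

What happens to the double bonds? At the central carbon, S9-C1 drops to a single bond and C1-O3 rises to a double bond. In the chain, C2-C7 drops to a single bond and C4-C2 rises to a double bond.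

Which end of the chain does sulfur take? It takes C7, the methylene end of the double bond in the reactant. C4, the methylene end that was bound to oxygen, is the terminal alkene carbon in the product. The atoms S9, C1, O3, C4, C2 and C7 make up a ring of six.

And what sits at these atoms? C1 carries a second sulfur, which bears a phenyl ring with fluorine on the ring carbon next to the one bound to sulfur. C4 and C7 each carry two hydrogens, C2 carries one, and you find no other substituent on the chain.

Both reaction energies are differences between the reactant and the product, each at its lowest located minimum, product side less reactant side; the geometries, the harmonic frequencies and the energies all come from one level, B3LYP-D3(BJ)/def2-SVP in the gas phase; in this class one molecule becomes another; each species counts as an ideal gas at 1 atm, 298.15 K. This step's reaction energy: -13.3 kcal/mol in electronic energy, -14.5 kcal/mol in free energy; the correction is -1.2 kcal/mol. The number of molecules stays the same, so translation and nearly all rotation carry over: the entropy term alone comes to -0.6 kcal/mol; zero-point energy and thermal enthalpy make up the other -0.6 kcal/mol of the correction. For the 14,077 computed steps of whatever class in which one molecule becomes another, the largest with 26 non-hydrogen atoms, 0.0 kcal/mol is the median correction, and from -1.7 kcal/mol to +2.8 kcal/mol lie four in five; so a step of no known class is estimated by its electronic reaction energy unchanged, with 2.8 kcal/mol as the margin. -1.0 kcal/mol is the median correction of 344 counted steps of this one class; four in five of them lie from -1.8 kcal/mol to -0.2 kcal/mol; this step lies inside that range. With the class known, take 1.0 kcal/mol off a further step's electronic reaction energy to get the one in free energy, with a margin of 0.8 kcal/mol (how far that range reaches from its median); the two margins come from how far the corrections scatter; the error of the level itself is in neither. This step by the coarser rule: -13.3 kcal/mol unchanged, against -14.5 kcal/mol from the calculation, a gap of 1.2 kcal/mol, inside that rule's margin of 2.8 kcal/mol. With the class known, -13.3 kcal/mol less 1.0 kcal/mol comes to -14.3 kcal/mol, which leaves 0.2 kcal/mol to the computed -14.5 kcal/mol, inside the class's margin of 0.8 kcal/mol; here the class's rule comes nearer.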